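Anyone handed this step starts where the forecaster started: with the drawn structures, the bonds that change, the level and the medium, while every number of the calculation stays hidden. Here is the reaction as drawn: `COC(=O)C[C:9]#[N+:2][S-:7].FC(F)[C:1]#[CH:6]>>COC(=O)C[c:9]1[n:2][s:7][c:1](C(F)F)[cH:6]1`. The step drawn here, read from left to right, is a 1,3-dipolar cycloaddition of a nitrile sulfide to an alkyne. Partner A is `COC(=O)C[C:9]#[N+:2][S-:7]`, which bears N2, S7 and C9, and partner B is `[CH:6]#[C:1]C(F)F`, which bears C1 and C6.

Reading the labels, C9 carries a methylene group, and that methylene group carries the ester group. C9 is triple-bonded to N2, and N2 is joined to S7, so the chain of three atoms C9, N2 and S7 is what meets the alkyne. N2 bears a formal positive charge and S7 a formal negative charge. In partner B the triple bond runs from C1, which bears the difluoromethyl group, to C6, which bears a hydrogen. Two bonds form, C9-C6 and S7-C1. Neither partner has a ring. The product holds a five-membered ring. In it C9 keeps the arm with the ester group and C1 keeps the difluoromethyl group. That much can be read off the page. The height of the climb and the geometry at the saddle point have to be reasoned out.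

The forecaster reasoned that a nitrile sulfide would be a high-energy, weakly bound dipole. It expected the frontier orbitals of the dipole to lie close to those of the alkyne. It thought the difluoromethyl group would pull electron density from the alkyne and lower its empty orbital. That should help the filled orbital of the dipole to interact with the alkyne. It thought the methylene spacer would pass on little electronic effect from the ester group. The forecaster concluded with a single figure for the barrier above the complex of the two partners. For the geometry, the forecaster pictured sulfur as large and polarizable, with long bonds. It expected sulfur to begin its overlap with C1 at a greater distance. S7-C1 should therefore be the longer of the two forming bonds at the transition state, and the forecaster guessed a length for each. Both distances should remain far from their values in the product, and the new ring should still be unfinished, so the transition state should be early.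

Now to the calculation, where unless something else is named, an energy here is an electronic energy at B3LYP-D3(BJ)/def2-TZVP on geometries from B3LYP-D3(BJ)/def2-SVP in the gas phase, and a barrier is counted from the complex of the two partners. The path runs in one stage. Across the whole step the calculation has a reaction energy of -76.2 kcal/mol in electronic energy between the minima at the two ends of the path at B3LYP-D3(BJ)/def2-TZVP//B3LYP-D3(BJ)/def2-SVP in the gas phase.

The climb can be split into what it costs to distort each partner and what their interaction returns. The electronic distortion energy of partner B at B3LYP-D3(BJ)/def2-SVP in the gas phase, 6.1 kcal/mol, is smaller than that of partner A, 12.7 kcal/mol. Against that cost stands an electronic interaction energy of -16.3 kcal/mol between the two distorted partners at the transition state at B3LYP-D3(BJ)/def2-SVP in the gas phase. Continuum surroundings are the next question. Going from the gas phase to the SMD (solvation model based on density) continuum model of toluene at B3LYP-D3(BJ)/def2-SVP, in electronic energy, raises the barrier, counted from the separated molecules, by 2.7 kcal/mol. Going from the gas phase to the SMD (solvation model based on density) continuum model of acetonitrile at B3LYP-D3(BJ)/def2-SVP, in electronic energy, raises the barrier, counted from the separated molecules, by 4.2 kcal/mol.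

How high is the step from the complex of the two partners? With the saddle point and the minima on both sides kept as optimised at B3LYP-D3(BJ)/def2-SVP, the barrier in electronic energy above the complex of the two partners in the gas phase comes to 13.1 kcal/mol at B3LYP-D3(BJ)/def2-SVP, 13.0 kcal/mol at B3LYP/6-31G(d), 15.8 kcal/mol at M06-2X/6-31G(d), 16.4 kcal/mol at ωB97X-D/def2-TZVP and 12.8 kcal/mol at B3LYP-D3(BJ)/def2-TZVP. The blind forecast of 14.0 kcal/mol for the barrier in electronic energy above the complex of the two partners at B3LYP-D3(BJ)/def2-TZVP//B3LYP-D3(BJ)/def2-SVP in the gas phase lies 1.2 kcal/mol over the calculated value and counts as a hit.

With the energy settled, a chemist next asks about the saddle point: how long are the new bonds there? For the carbon-carbon bond, the optimised structures have C9-C6 measuring 1.43 Å at the product end of the path and C9-C6 measuring 2.31 Å at the transition state. The forecast of 2.25 Å for C9-C6 is 0.06 Å shorter than the calculated value and counts as a hit. For the sulfur-carbon bond, the same structures have S7-C1 measuring 1.73 Å at the product end of the path and S7-C1 measuring 2.80 Å at the transition state. The forecast of 2.60 Å for S7-C1 is 0.20 Å shorter than the calculated value.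

That leaves the question of how far the reaction has come at the saddle point, and here the charges are IAO charges and the bond orders are of Wiberg's kind, in the IAO basis, at B3LYP-D3(BJ)/def2-SVP. The calculation has a C9-C6 bond order of 0.22 at the transition state and an S7-C1 bond order of 0.19. The two bonds drawn triple carry a C9-N2 bond order of 2.22 and a C6-C1 bond order of 2.64. C9-C6 has made 18% of its change in bond order, and S7-C1 has made 16% of its change in bond order. On average the two forming bonds stand at 17% of their change in bond order. At the transition state, C9-C6 and S7-C1 are about equally far along, with a synchronicity of 0.95 at the transition state. The blind forecast that the transition state would be early holds: this is an early transition state. With the geometries unchanged, a better level, ωB97M-V/def2-TZVP, gives this step a reaction energy of -84.0 kcal/mol.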